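How far does the barrier of this step, `CC[C@H:7]1[CH:1]=[CH:5][O:2]1>>CC/[CH:7]=[CH:1]/[CH:5]=[O:2]`, differ from one level of theory to the next?

The bond that has to break is O2-C7. In the same step, O2-C5 rises to a double bond, C1-C7 rises to a double bond, and C5-C1 drops to a single bond. No new bond forms between atoms that were apart. The reactant as drawn holds a ring of four atoms, O2, C7, C1 and C5, with the ethyl group on C7. The product as drawn is an open chain with the ethyl group still on C7 and a carbon-oxygen double bond at C5.

The step drawn here, read from left to right, is a four-electron ring opening of a 2H-oxete.

The saddle point and the minima on both sides were optimised at B3LYP-D3(BJ)/def2-SVP in the gas phase. Every other level is a single point on those geometries. So three questions are open. What does each other level do to the barrier? How high is the barrier at each level? And what reaction energy does each level give?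

Unless something else is named, an energy here is an electronic energy at B3LYP-D3(BJ)/def2-SVP in the gas phase, and a barrier is counted from the reactant at its lowest located minimum.

Take the shifts now, starting with the dispersion term. At B3LYP-D3(BJ)/def2-SVP, in electronic energy, the D3(BJ) dispersion term moves the barrier, counted from the reactant at its lowest located minimum, by 0.1 kcal/mol, which counts as about the same.

Next we turn to the other basis sets, and the level that carries no dispersion term comes up in this pair. Set against B3LYP-D3(BJ)/def2-SVP, B3LYP/6-31G(d)//B3LYP-D3(BJ)/def2-SVP moves the barrier, counted from the reactant at its lowest located minimum, by 0.5 kcal/mol, which counts as about the same, both in electronic energy in the gas phase. With the dispersion term kept, set against B3LYP-D3(BJ)/def2-SVP, B3LYP-D3(BJ)/6-31G(d)//B3LYP-D3(BJ)/def2-SVP moves the barrier, counted from the reactant at its lowest located minimum, by 0.6 kcal/mol, which counts as about the same, both in electronic energy in the gas phase.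

One further basis set remains for this density functional. Set against B3LYP-D3(BJ)/def2-SVP, B3LYP-D3(BJ)/def2-TZVP//B3LYP-D3(BJ)/def2-SVP lowers the barrier, counted from the reactant at its lowest located minimum, by 2.4 kcal/mol, both in electronic energy in the gas phase.

The final level changes both the functional and the basis set. Set against B3LYP-D3(BJ)/def2-SVP, M06-2X/def2-TZVP//B3LYP-D3(BJ)/def2-SVP raises the barrier, counted from the reactant at its lowest located minimum, by 5.5 kcal/mol, both in electronic energy in the gas phase.

With the shifts told, the barriers themselves can stand in the same order of levels. The geometry's own level has a barrier of 23.3 kcal/mol in electronic energy above the reactant at its lowest located minimum at B3LYP-D3(BJ)/def2-SVP in the gas phase. Next comes a barrier of 23.3 kcal/mol in electronic energy above the reactant at its lowest located minimum at B3LYP/def2-SVP//B3LYP-D3(BJ)/def2-SVP in the gas phase. The calculation then yields a barrier of 22.7 kcal/mol in electronic energy above the reactant at its lowest located minimum at B3LYP/6-31G(d)//B3LYP-D3(BJ)/def2-SVP in the gas phase. Beside it stands a barrier of 22.7 kcal/mol in electronic energy above the reactant at its lowest located minimum at B3LYP-D3(BJ)/6-31G(d)//B3LYP-D3(BJ)/def2-SVP in the gas phase. The step then shows a barrier of 20.9 kcal/mol in electronic energy above the reactant at its lowest located minimum at B3LYP-D3(BJ)/def2-TZVP//B3LYP-D3(BJ)/def2-SVP in the gas phase. The series closes with a barrier of 28.8 kcal/mol in electronic energy above the reactant at its lowest located minimum at M06-2X/def2-TZVP//B3LYP-D3(BJ)/def2-SVP in the gas phase.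

That leaves the two ends of the step, the ring on one side and the open chain on the other, and the same order of levels serves again. The geometry's own level has a reaction energy in electronic energy between the separate, relaxed molecules of the two sides at B3LYP-D3(BJ)/def2-SVP in the gas phase that comes to -29.2 kcal/mol. Next comes a reaction energy in electronic energy between the separate, relaxed molecules of the two sides at B3LYP/def2-SVP//B3LYP-D3(BJ)/def2-SVP in the gas phase that comes to -29.0 kcal/mol. The calculation then yields a reaction energy in electronic energy between the separate, relaxed molecules of the two sides at B3LYP/6-31G(d)//B3LYP-D3(BJ)/def2-SVP in the gas phase that comes to -29.1 kcal/mol. Beside it stands a reaction energy in electronic energy between the separate, relaxed molecules of the two sides at B3LYP-D3(BJ)/6-31G(d)//B3LYP-D3(BJ)/def2-SVP in the gas phase that comes to -29.3 kcal/mol. The step then shows a reaction energy in electronic energy between the separate, relaxed molecules of the two sides at B3LYP-D3(BJ)/def2-TZVP//B3LYP-D3(BJ)/def2-SVP in the gas phase that comes to -30.9 kcal/mol. The series closes with a reaction energy in electronic energy between the separate, relaxed molecules of the two sides at M06-2X/def2-TZVP//B3LYP-D3(BJ)/def2-SVP in the gas phase that comes to -25.5 kcal/mol.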